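`CC(C)/[CH:9]=[S+:3]/[O-:1].C[C:5]#[C:8]Br>>CC(C)[C@@H:9]1[S:3][O:1][C:5](C)=[C:8]1Br`

`C1COC(/[CH:9]=[S+:3]/[O-:1])O1.C[C:5]#[C:8]Br>>C[C:5]1=[C:8](Br)[C@@H:9](C2OCCO2)[S:3][O:1]1`

One class holds both reactions shown: taken from left to right as drawn, either one is a 1,3-dipolar cycloaddition of a sulfine (a thiocarbonyl oxide) to an alkyne.

The isopropyl member and the 1,3-dioxolan-2-yl member share their alkyne, which carries a methyl group on C5 and a bromine atom on C8. The left-hand side of each reaction holds two molecules: this alkyne and a sulfine, in which C9 is doubly bonded to S3 and S3 bears O1, with a positive formal charge on S3 and a negative one on O1. The right-hand side of each holds one molecule, built on a five-membered ring of C9, S3, O1, C5 and C8, with no formal charges. Its new bonds are C9-C8 and O1-C5. C9-S3 drops to a single bond, and the triple bond C5-C8 stands as a double bond on the right-hand side. Every atom of the left-hand side is still present on the right.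

The changed group sits on C9, itself an atom whose bonds change, on both sides. In the isopropyl member it is attached through the carbon that bears both methyl groups. In the 1,3-dioxolan-2-yl member it is a five-membered ring with two oxygens, attached through the carbon that stands between those oxygens. That attached carbon is next to C9, and the rest of the group lies further off.

Both reaction energies are defined alike: the difference between the separate, relaxed molecules of the two sides, with the left-hand side subtracted; which member has the lower, that is the more negative, reaction energy is said only for differences above 1.0 kcal/mol; what is compared throughout is the reaction energy at B3LYP-D3(BJ)/def2-SVP in the gas phase; the structures of reactants and products were optimised once, at B3LYP-D3(BJ)/def2-SVP, and their harmonic frequencies come from that level too; each free energy is that of ideal gases at 1 atm and 298.15 K; both reactions join two molecules into one; the entropy lost with the free motion of two molecules enters only the free energy, with a plus sign.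

The reaction energies in electronic energy are -71.9 kcal/mol (the isopropyl member) and -74.3 kcal/mol (the 1,3-dioxolan-2-yl member); the two differ by 2.4 kcal/mol, with the 1,3-dioxolan-2-yl member the lower.

The isopropyl member has a reaction energy of -55.1 kcal/mol in free energy, the 1,3-dioxolan-2-yl member one of -57.6 kcal/mol; the difference comes to 2.5 kcal/mol, and the lower value belongs to the 1,3-dioxolan-2-yl member.

Subtracting the isopropyl member's reaction energy from the 1,3-dioxolan-2-yl member's gives the energy of a formal exchange: the 1,3-dioxolan-2-yl member's reaction forwards, the isopropyl member's backwards.

On going from electronic energy to free energy the reaction energy of the isopropyl member shifts by +16.8 kcal/mol, the one of the 1,3-dioxolan-2-yl member by +16.7 kcal/mol; that takes the difference from -2.4 kcal/mol to -2.5 kcal/mol: a change of 0.1 kcal/mol.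

The count for this class covers 566 pairs built from 461 reactions: one reaction energy shifts by 17.2 kcal/mol and a pair's difference by 0.6 kcal/mol (median sizes); in eight pairs out of ten the difference changes by 1.0 kcal/mol at most; of 435 pairs with a lower member in electronic energy, that member is still the lower in free energy in 403, the other one in none, and the call is too close in 32; this pair was itself counted.

For a pair of the class that was not counted, the difference in free energy can be put equal to the one in electronic energy, a rule that is off by 1.0 kcal/mol or less eight times out of ten; in 403 of the 435 ranked pairs the lower member stays the same; single reaction energies are shifted at least twice as much, 17.2 kcal/mol against 0.6 kcal/mol in the median; what is measured is the change of the kind of energy, not the error of the harmonic treatment.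

For this pair the rule is off by 0.1 kcal/mol, a miss within the 1.0 kcal/mol that covers eight pairs in ten; the ranking is the same both times: the 1,3-dioxolan-2-yl member lies lower in electronic energy and in free energy.

How often such an estimate holds was counted on some computed cases of the class; for further cases it may hold less often.

Oxidised sulfur needs a larger basis than def2-SVP. With the geometries unchanged, a better level, ωB97M-V/def2-TZVP, gives electronic reaction energies of -59.8 kcal/mol for the isopropyl member and -62.4 kcal/mol for the 1,3-dioxolan-2-yl member.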